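`C[C:2](c1ccccc1)=[N+:1]=[N-:7].[CH2:6]=[CH2:8]>>C[C@:2]1(c2ccccc2)[N:1]=[N:7][CH2:8][CH2:6]1`

`COC(=O)[C:2](C)=[N+:1]=[N-:7].[CH2:6]=[CH2:8]>>COC(=O)[C@:2]1(C)[N:1]=[N:7][CH2:8][CH2:6]1`

As drawn, from left to right, either reaction is a 1,3-dipolar cycloaddition of a diazo compound to an alkene.

One change between the two structures: the phenyl member carries a phenyl ring on C2 where the methoxycarbonyl member carries a methyl ester group, joined through its carbonyl carbon. Everything else in the drawings is shared. Left of each arrow stands a diazo compound: C2 is the diazo carbon, which also bears a methyl group, N1 is the central nitrogen with the formal plus charge, and N7 is the terminal nitrogen with the formal minus charge. The partner in both reactions is ethene, with C6 and C8 as its two carbons. Bond changes, the same for both: two bonds form, C2-C6 and N7-C8. C2-N1 drops to a single bond, and C6-C8 drops to a single bond. No bond breaks outright. The changed group sits directly on C2, an atom that gains a bond, and its own bonds stay as drawn. Products: each reaction gives a five-membered ring running C2, N1, N7, C8, C6, with a double bond between N1 and N7 and with C6 and C8 as methylene carbons. No formal charges remain. C2 ends up as a ring carbon with four different substituents: the methyl group, the changed group, N1 and C6.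

The kind of energy and the level stay the same throughout: electronic energy, at B3LYP-D3(BJ)/def2-SVP; which barrier is the lower is said only for gaps over 1.0 kcal/mol; either member's barrier starts from the separated molecules; each structure is the one optimised in the gas phase, and the solvent model is laid on it by a single point.

For the phenyl member the barrier in the gas phase is 11.3 kcal/mol, for the methoxycarbonyl member it is 13.1 kcal/mol: the phenyl member has the lower one, by 1.8 kcal/mol.

The phenyl member comes to a barrier of 11.9 kcal/mol in a conductor-like polarizable continuum model of acetonitrile, the methoxycarbonyl member to one of 13.5 kcal/mol: the phenyl member has the lower one, by 1.6 kcal/mol.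

Going from the gas phase to the conductor-like model of acetonitrile, the barrier of the phenyl member moves by +0.6 kcal/mol, that of the methoxycarbonyl member by +0.4 kcal/mol; the gap, the methoxycarbonyl member's barrier less the phenyl member's, goes from +1.8 kcal/mol to +1.6 kcal/mol: a move of 0.2 kcal/mol.

Among 120 counted pairs that 137 reactions of the class form, a gap moves by 0.5 kcal/mol in the median where a barrier moves by 0.8 kcal/mol (sizes alone), and by 1.1 kcal/mol or less in eight pairs of ten; of the 100 pairs whose gap is called in the gas phase, the order is kept in the conductor-like model of acetonitrile by 95, turned round by none and too close to call for 5; the count holds this pair too.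

When a further pair of the class is taken up, the estimate of the gap in the conductor-like model of acetonitrile is the gap in the gas phase, to within 1.1 kcal/mol in eight cases of ten; a single barrier moves further, though by less than twice as much: 0.8 kcal/mol in the median against 0.5 kcal/mol; these numbers are on the change of medium alone, not on how true the continuum model is.

This pair's gap moves by 0.2 kcal/mol, within the 1.1 kcal/mol that eight of ten keep; the order of the two holds, with the phenyl member the lower in the gas phase as in the conductor-like model of acetonitrile.

How often such an estimate holds was counted on some computed cases of the class; for further cases it may hold less often.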